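The forecaster could see the structures, the bonds that change, the level and the medium, and it could see no number of the calculation. I look at the same drawing: `C#C[CH2:9][C@@H:6]1C[C@@H:2]1[CH3:8]>>C#C[CH2:9][CH2:6]C[CH:2]=[CH2:8]`.

I read it atom by atom. A three-membered ring holds C2, C6 and one unlabelled carbon. C9 is joined to C6 and to the alkyne. C2 carries the methyl carbon C8. On the right of the arrow the ring is gone. An open chain remains, with the alkyne at one end and a terminal alkene at the other.

Now the bookkeeping. C2-C6 breaks. C8-H8 breaks and C9-H8 forms, which hands H8 from C8 to C9. C9-H9 breaks and C6-H9 forms, which hands H9 from C9 to C6. C8-C2 rises to a double bond.

The forecaster reasoned that this would be no gentle shift. It expected both hydrogens to travel while the ring bond stretched. The forecaster argued that the alkyne on C9 should give weak support to any radical or carbanion character there. The forecaster judged that moving all these bonds at once through a tight geometry should cost on the order of a carbon-hydrogen bond itself. The forecaster inferred its figure for the barrier from that cost. For the lengths it reasoned that each hydrogen would be roughly midway between two carbons, somewhat nearer the carbon it leaves. The forecaster thought the hop of H9 to the neighbouring carbon would stretch C9-H9 a bit less than the long reach of H8 would stretch C8-H8. The forecaster concluded that breaking and making would both be partly developed, and that a strong overall drive would balance a high intrinsic cost. The forecaster expected a transition state central between reactant and product.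

I turn to the calculation. The level is ωB97M-V/def2-TZVP//B3LYP-D3(BJ)/def2-SVP in the gas phase and the energies are given in electronic energy, unless something else is named; a barrier is counted from the minimum at the reactant end of the path. How high is this step? The calculation gives a barrier in electronic energy above the minimum at the reactant end of the path at ωB97M-V/def2-TZVP//B3LYP-D3(BJ)/def2-SVP in the gas phase that comes to 90.0 kcal/mol. The blind forecast of 82.0 kcal/mol for the barrier in electronic energy above the minimum at the reactant end of the path at ωB97M-V/def2-TZVP//B3LYP-D3(BJ)/def2-SVP in the gas phase came out 8.0 kcal/mol too low. Across the step I find a reaction energy in electronic energy between the minima at the two ends of the path at ωB97M-V/def2-TZVP//B3LYP-D3(BJ)/def2-SVP in the gas phase that comes to -3.6 kcal/mol. The path has a single stage.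

Next, the geometry. I take the bond that gives up H8. The optimised structure has C8-H8 at 1.10 Å at the reactant end of the path and C8-H8 at 1.13 Å at the transition state. The forecast of 1.40 Å for C8-H8 came out 0.27 Å too long.

Now the bond that gives up H9. The computed path has C9-H9 at 1.10 Å at the reactant end of the path and C9-H9 at 1.41 Å at the transition state. The forecast of 1.35 Å for C9-H9 came out 0.06 Å too short, which counts as a hit. But the guess that C9-H9 would stretch less than C8-H8 does not hold: it stretches more.

Where do the two hydrogens land? For H9 I read C6-H9 at 1.25 Å and C6-H9 at 1.10 Å at the product end of the path. The guess that H9 would be nearer the carbon it leaves does not hold: at the transition state it is nearer C6 than C9. For H8 I read C9-H8 at 2.15 Å at the transition state and C9-H8 at 1.10 Å at the product end of the path. The ring bond remains, and it shows C2-C6 at 1.51 Å at the reactant end of the path and C2-C6 at 2.08 Å at the transition state.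

To say how far each bond has come I need a measure. The charges are IAO charges and the bond orders are of Wiberg's kind, in the IAO basis, at B3LYP-D3(BJ)/def2-SVP. I take the two bonds around H8. C8-H8 has made 10% of its change in bond order at the transition state, and C9-H8 has made 8% of its change in bond order. Now the bonds around H9. C9-H9 has made 61% of its change in bond order, and C6-H9 has made 53% of its change in bond order. The ring bond is next. C2-C6 has made 59% of its change in bond order. One bond stays to be read, the one between C8 and C2. Here I have a bond order of 1.13 for C8-C2.

I also want the charges at the atoms that trade H9. For H9 the calculation has 0.15 e on H9 at the reactant end of the path and 0.25 e on H9 at the transition state. For C6 it has -0.11 e on C6 at the reactant end of the path and -0.22 e on C6 at the transition state.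

Now the whole step at once. On average the several forming and breaking bonds stand at 38% of their change in bond order. Beside that figure stands a synchronicity of 0.61 at the transition state. The blind forecast that the transition state would be central does not hold: the transition state is early.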